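Which bonds have to be made and broken in `OC1[CH:1]([CH:8]=[CH2:2])[CH:9]1[NH2:7]>>[H]/[N:7]=[CH:9]/C(O)/[CH:1]=[CH:8]\[CH3:2]`, and what barrier does this step carry?

A class here gathers steps in which the same bonds change; in this step a carbon-hydrogen bond forms, a carbon-carbon bond breaks, a hydrogen-nitrogen bond breaks, a carbon-carbon single bond becomes a double bond, a carbon-nitrogen single bond becomes a double bond and a carbon-carbon double bond becomes a single bond; its fellow members are steps that start from one molecule, from two public data sets, recomputed here. For the class it counts which bonds change and which of them share an atom, nothing else in the molecule; no member has more than 10 non-hydrogen atoms.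

In this step C2-H7 forms, and N7-H7 and C9-C1 break. The reactant `[CH2:2]=[CH:8][CH:1]1[CH:9]([NH2:7])C1O` is a three-membered carbon ring. Two of its ring atoms are reacting atoms: C1 bears one hydrogen and the vinyl group of C8 and C2, with C2 as its methylene end, and C9 bears one hydrogen and the amino group of N7, whose two hydrogens include H7. The third ring carbon bears a hydroxyl group and one hydrogen and is bonded to C1 and to C9. C9-C1 is the ring bond between the carbon with the amino group and the carbon with the vinyl group, and its loss opens the ring. C9-N7 rises to a double bond, C1-C8 rises to a double bond, and C2-C8 drops to a single bond. At the saddle point the reacting atoms H7, N7, C9, C1, C8 and C2 form a ring of six atoms. The product `[H]/[N:7]=[CH:9]/C(O)/[CH:1]=[CH:8]\[CH3:2]` is an open chain: N7 now bears a single hydrogen, C2 is a methyl carbon at the end of the chain, and the hydroxyl-bearing carbon links C9 to C1.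

One level throughout, B3LYP-D3(BJ)/def2-SVP, gas phase, geometries and harmonic frequencies included; in this class one molecule passes through the saddle point; each barrier is taken from the minimum at the reactant end of the path. To the electronic barrier is added the change in zero-point energy, the energy that a molecule's vibrations keep even at absolute zero. The electronic barrier of this step, 20.9 kcal/mol, becomes 17.4 kcal/mol with zero-point energy: the correction amounts to -3.5 kcal/mol. Four in five of 44 counted steps of the class show a correction from -5.4 kcal/mol to -3.5 kcal/mol, median -4.6 kcal/mol; this step's correction lies at the upper end of that range. On a further step of the class take 4.6 kcal/mol off the electronic barrier and keep a margin of 1.1 kcal/mol: that held in at least four of five counted steps. What the median correction gives here, 16.3 kcal/mol, misses the computed 17.4 kcal/mol by 1.1 kcal/mol: inside the margin.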